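`C[C:2]1(C)[CH:7]=[C:3](c2cc(F)cc(F)c2)[CH:9]=[CH:8][S:6]1`

Two methyl groups sit on C2, the ring carbon bonded to S6, and a phenyl ring with a fluorine on each meta position sits on C3, in the step `C[C:2]1(C)[CH:7]=[C:3](c2cc(F)cc(F)c2)[CH:9]=[CH:8][S:6]1>>C[C:2](C)=[CH:7]/[C:3](c1cc(F)cc(F)c1)=[CH:9]\[CH:8]=[S:6]`.

As drawn, from left to right, this step is a six-electron ring opening of a 2H-thiopyran, in which the bond from sulfur to the saturated ring carbon breaks, to an open-chain thiocarbonyl compound with a cis middle double bond.

What is the reactant? Its ring has six members, one sulfur and five carbons. S6 is bonded to C2 and C8; from C2 the ring runs on through C7, C3 and C9 to C8. The drawing places two double bonds in this ring, C7-C3 and C9-C8, and S6 is a ring sulfide with single bonds to both of its neighbours.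

What else stands on the ring atoms? C7, C9 and C8 carry one hydrogen each. C2 carries none: its four bonds go to the two methyl carbons, to S6 and to C7. The aryl group is the only substituent on C3.

What is the product? It is an open chain with three double bonds, each separated from the next by one single bond. S6 stands at one end of the chain, bonded to C8 alone. At the other end, the two methyl groups share C2.

Which bonds are gone, and which are new? S6-C2 breaks, and no pair of atoms acquires a bond where the reactant has none. S6-C8 rises to a double bond, and so do C2-C7 and C3-C9. C7-C3 drops to a single bond, and C9-C8 drops to a single bond as well.

By reaction energy is meant the difference between the reactant and the product, each at its lowest located minimum; the two levels differ in how the energy is computed, not in the structures: the geometries are those of B3LYP-D3(BJ)/def2-SVP; all energies are electronic energies in the gas phase.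

The reaction energy of this step is 16.4 kcal/mol at M06-2X/def2-TZVP, 18.0 kcal/mol at ωB97M-V/def2-TZVP: the reaction energy shifts by +1.6 kcal/mol.

For this class (290 counted steps), the same change of level shifts the reaction energy by +1.4 kcal/mol in the median, by +0.8 kcal/mol to +1.7 kcal/mol in eight of ten; among those counted, this step lies inside that span.

For a further step of this class, the class's rule gives that step's reaction energy at ωB97M-V/def2-TZVP as the one at M06-2X/def2-TZVP plus 1.4 kcal/mol; 0.6 kcal/mol is the margin, as far as that span reaches from the median; it is the shift's spread that the margin measures: how near either level comes to the true value is another matter.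

This step by the rule: 16.4 kcal/mol plus 1.4 kcal/mol comes to 17.8 kcal/mol, where ωB97M-V/def2-TZVP gives 18.0 kcal/mol, a gap of 0.2 kcal/mol, inside the margin.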